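`CCS[C@H]1C[C@@H:5]2[N:7]=[N:2][C@@:3]1(C)[N:9]=[N:1]2`

C3-N9 and N1-C5 are the two bonds to break in `CCS[C@H]1C[C@@H:5]2[N:7]=[N:2][C@@:3]1(C)[N:9]=[N:1]2>>CCS[C@H]1C[CH:5]=[N:7][N:2]=[C:3]1C.[N:1]#[N:9]`.

As drawn, from left to right, this step is a retro-Diels-Alder loss of dinitrogen from the bicyclic adduct of an azine and an alkene.

What is the reactant? `CCS[C@H]1C[C@H:5]2[N:1]=[N:9][C@:3]1(C)[N:2]=[N:7]2` is a bicycle whose bridgeheads are C3 and C5. Three bridges of two atoms each join them: N2 and N7 with a double bond between them, N9 and N1 with a double bond between them, and a methylene beside a carbon that carries an ethylthio group. Any two of these bridges make a six-membered ring. C3 holds N2, N9, a methyl group and the ethylthio carbon; C5 holds N7, N1, a hydrogen and the methylene.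

What leaves? Breaking C3-N9 and N1-C5 frees the bridge of N1 and N9 as dinitrogen, `[N:1]#[N:9]`, and N9-N1 rises to a triple bond. No bond joins a new pair of atoms.

What remains? The other two bridges now make the single six-membered ring of `CCS[C@H]1C[CH:5]=[N:7][N:2]=[C:3]1C`. C3-N2 rises to a double bond at the carbon with the methyl group, C5-N7 rises to a double bond at the carbon with the hydrogen, and N7-N2 drops to a single bond.

The geometries come from B3LYP-D3(BJ)/def2-SVP; the barriers, electronic energies in the gas phase, count from the reactant at its lowest located minimum. +2.7 kcal/mol: by so much this step's barrier moves from B3LYP-D3(BJ)/def2-SVP, 10.9 kcal/mol, to ωB97M-V/def2-TZVP, 13.6 kcal/mol. Among the 376 steps of its class computed alike the median move is +3.3 kcal/mol; between +2.8 kcal/mol and +3.8 kcal/mol lie eight of ten: this step lies under the lower end of that span. What carries over to a next step computed alike is the barrier at B3LYP-D3(BJ)/def2-SVP plus the class's median, with an allowance of 0.5 kcal/mol, as an estimate of the barrier at ωB97M-V/def2-TZVP: it held in eight of ten or more of these steps. This step's own barriers, 10.9 kcal/mol at B3LYP-D3(BJ)/def2-SVP and 13.6 kcal/mol at ωB97M-V/def2-TZVP, differ by 2.7 kcal/mol; with the median added the sum reads 14.2 kcal/mol and misses by 0.6 kcal/mol: outside the allowance. The 376 steps counted include this step.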